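`CO[B:8](OC)[CH2:5][C:1]#[C:9]c1cccnc1.[CH2:4]=[O:2]`

The ring of atoms in which the bonds change runs B8, C5, C1, C9, C4, O2 and closes back on B8, and the labels are those of this drawing: `CO[B:8](OC)[CH2:5][C:1]#[C:9]c1cccnc1.[CH2:4]=[O:2]>>CO[B:8](OC)[O:2][CH2:4][C:9](c1cccnc1)=[C:1]=[CH2:5]`. The step drawn here, read from left to right, is a propargylboration of an aldehyde, in which the far end of the triple bond takes the carbonyl carbon over a ring of six.

On the left stand two molecules. One is a boronic ester: B8 carries two methoxy groups and the methylene carbon C5, and C5 is joined to the alkyne carbon C1. The triple bond C9-C1 ends at C9 in a pyridine ring, attached meta to the ring nitrogen. The other molecule is formaldehyde, with C4 as its carbonyl carbon, bearing two hydrogens, and O2 as its oxygen.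

On the right stands one molecule, an allene with a borate ester on its side chain. Two bonds are new on this side and one is gone. The new bond C9-C4 joins the former alkyne end to the former carbonyl carbon. The new bond B8-O2 joins boron to the former carbonyl oxygen. C5-B8 breaks, which leaves C5 as the methylene end of the allene. O2-C4 drops to a single bond, C9-C1 is a double bond where the left side has a triple bond, and C1-C5 rises to a double bond. C1 is the central carbon of the allene, and C9 at its far end bears the pyridine ring and C4. B8 on the right carries three oxygens: O2 and those of the two methoxy groups.

Everything here is at B3LYP-D3(BJ)/def2-SVP in the gas phase, the geometries and harmonic frequencies too; the class is one in which two molecules become one; both reaction energies are taken between the separate, relaxed molecules of the two sides, the reactant side's energy being taken off the product side's. This step's reaction energy is -49.6 kcal/mol in electronic energy and -45.6 kcal/mol with zero-point energy: a correction of +4.0 kcal/mol. The correction is a change in zero-point energy, the energy that every vibration keeps even at absolute zero: two molecules end as one, so free motion has turned into further vibrations, and the product side holds more zero-point energy. Leaving the class aside and counting all 22,029 computed steps in which two molecules become one, none larger than 28 non-hydrogen atoms, the median of the corrections is +4.5 kcal/mol and four in five fall between +3.4 kcal/mol and +5.6 kcal/mol; where no class is known, add 4.5 kcal/mol to the electronic reaction energy and keep a margin of 1.1 kcal/mol. That count is mostly of cycloadditions, though, and a whole class of any kind can lie outside its margin. In this one class 34 steps are counted: median correction +3.6 kcal/mol, four fifths of them between +3.1 kcal/mol and +4.2 kcal/mol; this step's own correction lies inside that range. The finer rule puts the reaction energy with zero-point energy of a further step of the class at its electronic reaction energy plus 3.6 kcal/mol, margin 0.6 kcal/mol (how far that range reaches from its median); a margin here is on the correction alone, not on the reaction energy's own accuracy. On this step the coarser rule gives -45.1 kcal/mol against -45.6 kcal/mol computed: 0.5 kcal/mol apart, inside the coarser rule's margin of 1.1 kcal/mol. The class's rule, worked likewise: -49.6 kcal/mol plus 3.6 kcal/mol gives -46.0 kcal/mol, 0.4 kcal/mol from the computed -45.6 kcal/mol, inside the class's margin of 0.6 kcal/mol; of the two the class's rule lands nearer.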